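The propyl member: `CCC/[C:6](=[N:1]\C)[O:3][c:8]1ccccc1>>CCC[C:6]([N:1](C)[c:8]1ccccc1)=[O:3]`. The 4-bromophenyl member: `C/[N:1]=[C:6](\c1ccc(Br)cc1)[O:3][c:8]1ccccc1>>C[N:1]([C:6](c1ccc(Br)cc1)=[O:3])[c:8]1ccccc1`. Read from left to right, both reactions drawn here are of one class: each is a Chapman rearrangement.

Same in both: a phenyl imidate, where C6 is double-bonded to N1 and single-bonded to O3. N1 carries a methyl group, and O3 carries an unsubstituted phenyl ring through its ring carbon C8. The bond changes are identical in the propyl member and the 4-bromophenyl member. C8-N1 forms. C8-O3 breaks. That puts the phenyl ring on N1 and leaves C6 as the one neighbour of O3. The C6-N1 bond drops to a single bond, and O3-C6 rises to a double bond.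

The one thing changed is the group on C6. The propyl member has a straight three-carbon chain there, joined through its end carbon. The 4-bromophenyl member has a benzene ring there, joined through one ring carbon, with bromine on the ring carbon opposite. Either group sits directly on C6. C6 is an end of neither the bond that forms nor the bond that breaks; it is the neighbour of N1 and O3, and its own bonds to those two atoms change order. The bromine lies several bonds away from every reacting atom.

Each product is a tertiary amide: N1 bears the methyl group, the phenyl ring and C6, with O3 as the carbonyl oxygen. The propyl member gives a butanamide, the 4-bromophenyl member a benzamide with the bromine still on its ring.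

The geometries come from B3LYP-D3(BJ)/def2-SVP for both kinds of energy, the harmonic frequencies from the same level; a barrier means, for both members, the height above the reactant at its lowest located minimum; two barriers that lie 1.0 kcal/mol or less apart count as too close to call; all barriers here come from one level, B3LYP-D3(BJ)/def2-SVP, in the gas phase; to get the zero-point-corrected energy, the harmonic vibrations' zero-point energy is added to the electronic energy. In electronic energy, the propyl member has a barrier of 40.9 kcal/mol and the 4-bromophenyl member one of 39.7 kcal/mol: the two lie 1.2 kcal/mol apart, and the 4-bromophenyl member has the lower barrier. In the zero-point-corrected energy the calculation gives 39.0 kcal/mol for the propyl member and 38.1 kcal/mol for the 4-bromophenyl member; at 0.9 kcal/mol apart the two are too close to call. From electronic energy to the zero-point-corrected energy the propyl member's barrier moves by -1.9 kcal/mol and the 4-bromophenyl member's by -1.6 kcal/mol: the gap (the 4-bromophenyl member's barrier less the propyl member's) goes from -1.2 kcal/mol to -0.9 kcal/mol and so moves by 0.3 kcal/mol. Among 178 counted pairs that 132 reactions of the class form, barriers move by 1.6 kcal/mol in the median, gaps by 0.2 kcal/mol, each taken without its sign; in eight of ten pairs the gap moves by 0.3 kcal/mol at most; counted over the 99 pairs whose gap is called in electronic energy: the same order in the zero-point-corrected energy in 86, the other order in none, too close to call in 13; this pair is one of those counted. When a further pair of the class is taken up, carry the gap over from electronic energy to the zero-point-corrected energy unchanged and allow 0.3 kcal/mol, which covers eight cases of ten; the barriers themselves move at least twice as far: 1.6 kcal/mol in the median against 0.2 kcal/mol; the 0.3 kcal/mol comes from the spread of the gaps' moves and holds nothing of the error of the harmonic treatment. Worked on this pair: a move of 0.3 kcal/mol, within the 0.3 kcal/mol that eight of ten keep; the pair's order, called in electronic energy, comes too close to call in the zero-point-corrected energy.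

How often such an estimate holds was counted on some computed cases of the class; for further cases it may hold less often.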